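The question is this: for the step `C/[CH:1]=[N:9]\C[CH2:5][O:4]O>>C[CH:1]([N:9]1C[CH2:5]1)[O:4]O`, how high is the barrier, how long are the changing bonds at the transition state, and where along the path does that transition state stand?

On seeing the structures the forecaster thought that O4 would migrate from C5 to C1 while N9 would close onto C5.

The drawing shows what has to change. The reactant is an open chain with no ring. C1 carries a methyl group and a double bond to N9. N9 carries a two-carbon chain, first an unlabelled methylene and then C5. C5 bears O4, and O4 bears the outer hydroxyl oxygen. In the product C1 carries the methyl group, O4 and N9, and a three-membered ring holds N9, the unlabelled methylene and C5. So two bonds form, C5-N9 and C1-O4, and one breaks, C5-O4, while C1-N9 drops to a single bond.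

The forecaster reasoned that the lone pair on N9 would act as an internal nucleophile and displace O4 from C5. It argued that C1 would become more electrophilic as that lone pair was consumed in the ring closure. The forecaster expected C1 to capture the displaced oxygen in the same concerted motion. The chain would have to bend into a tight arrangement with O4 bridging C1 and C5. The forecaster reasoned that the outer hydroxyl oxygen should weaken the bond to be broken somewhat. It judged that the barrier would still be governed by the need to break a strong carbon-oxygen bond while a three-membered ring closed. The forecaster expected a central transition state because bond breaking and bond making should both be extensive and coupled. It also expected C5-O4 to be clearly stretched there, with C1-O4 at a similar and slightly longer distance.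

Turning to the calculation, the level is ωB97M-V/def2-TZVP//B3LYP-D3(BJ)/def2-SVP in the gas phase and the energies are given in electronic energy, unless something else is named; a barrier is counted from the minimum at the reactant end of the path. For the whole step there is a reaction energy of 11.4 kcal/mol in electronic energy between the minima at the two ends of the path at ωB97M-V/def2-TZVP//B3LYP-D3(BJ)/def2-SVP in the gas phase. How high is the pass between the two ends? The step has a 73.7 kcal/mol barrier in electronic energy above the minimum at the reactant end of the path at ωB97M-V/def2-TZVP//B3LYP-D3(BJ)/def2-SVP in the gas phase. The blind forecast of 48.0 kcal/mol for the barrier in electronic energy above the minimum at the reactant end of the path at ωB97M-V/def2-TZVP//B3LYP-D3(BJ)/def2-SVP in the gas phase lies 25.7 kcal/mol under the calculated value.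

What does the saddle point look like? It has a single imaginary frequency of 407i cm-1, and the reacting atoms C1, N9, C5 and O4 form a ring of four atoms there. Of the stretching of the three forming and breaking bonds in the imaginary mode, C5-O4 makes up 56%.

Now the carbon-oxygen bond that forms at C1. The path has a C1-O4 distance of 1.44 Å at the product end of the path and a C1-O4 distance of 1.59 Å at the transition state. The forecast of 2.05 Å for C1-O4 is 0.46 Å longer than the calculated value.

The carbon-oxygen bond that breaks comes next. Here the path has a C5-O4 distance of 1.41 Å at the reactant end of the path and a C5-O4 distance of 2.02 Å at the transition state. The forecast of 2.00 Å for C5-O4 is 0.02 Å shorter than the calculated value and counts as a hit. C5-O4 at the transition state, 2.02 Å, is longer than C1-O4, 1.59 Å.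

The remaining bond of the ring closure has a C5-N9 distance of 1.45 Å at the product end of the path and a C5-N9 distance of 2.13 Å at the transition state.

Lengths alone leave open where the transition state stands on the path, and bond orders speak to that. By bond order is meant the Wiberg bond order in the IAO basis, by charge the IAO charge, at B3LYP-D3(BJ)/def2-SVP. The saddle point carries C5-N9 with a bond order of 0.38 at the transition state, C1-O4 with a bond order of 0.69 and C5-O4 with a bond order of 0.40. The former double bond stands at C1-N9 with a bond order of 1.23.

How far has each bond come by this point? C5-N9 has made 39% of its change in bond order. C1-O4 has made 77% of its change in bond order. C5-O4 has made 59% of its change in bond order. The path runs in one stage, and on average the three forming and breaking bonds stand at 58% of their change in bond order at the transition state. The blind forecast that the transition state would be central holds: the transition state is central.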